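`[N-:8]=[N+:2]=[O:4].c1cc([C:5]#[CH:6])ccn1>>c1cc(-[c:5]2[o:4][n:2][n:8][cH:6]2)ccn1`

`[N-:8]=[N+:2]=[O:4].COC(=O)C[C:5]#[CH:6]>>COC(=O)C[c:5]1[o:4][n:2][n:8][cH:6]1`

One class holds both reactions shown: taken from left to right as drawn, either one is a 1,3-dipolar cycloaddition of nitrous oxide to an alkyne.

Nitrous oxide stands on the left-hand side of both reactions, a chain of N8, N2 and O4 with N2 in the middle, and beside it stands a terminal alkyne whose triple bond runs from C5 to C6. The right-hand side of each holds one molecule, a five-membered ring of C5, O4, N2, N8 and C6. Two bonds are new there: O4-C5 and N8-C6. O4-N2, drawn double on the left-hand side, drops to a single bond. The triple bond C5-C6 is lost, and a ring double bond joins those two atoms on the right-hand side. The formal charges drawn on N2 and N8 are gone from the ring.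

The change between the two reactions is the group on C5. In the 4-pyridyl member it is a pyridine ring, bonded straight to C5 through the ring carbon opposite its nitrogen. In the (methoxycarbonyl)methyl member it is a methylene carbon on C5, and that methylene carries the ester group, one atom away from C5. On each side the group stands on C5, itself an atom whose bonds change: on the left-hand side next to C6, on the right-hand side next to both C6 and O4.

The four reaction energies are computed at B3LYP-D3(BJ)/def2-SVP for the gas phase; the four numbers rest on the structures optimised at B3LYP-D3(BJ)/def2-SVP, on which the harmonic frequencies are computed at the same level; either member's reaction energy is a difference between the separate, relaxed molecules of the two sides: right-hand side less left-hand side; two reaction energies within 1.0 kcal/mol of each other are too close to call; otherwise the more negative one is named as the lower; in the free energies the temperature is 298.15 K and each molecule is an ideal gas at 1 atm; a product that is one molecule has less free motion than the two reactants had, and only the free energy counts that loss of entropy.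

In electronic energy the reaction energy of the 4-pyridyl member is -45.2 kcal/mol and that of the (methoxycarbonyl)methyl member -47.6 kcal/mol, so that the (methoxycarbonyl)methyl member lies 2.4 kcal/mol lower.

In free energy the 4-pyridyl member shows a reaction energy of -30.9 kcal/mol, the (methoxycarbonyl)methyl member one of -32.7 kcal/mol; the two differ by 1.8 kcal/mol, with the (methoxycarbonyl)methyl member the lower.

On paper, the (methoxycarbonyl)methyl member's reaction forwards and the 4-pyridyl member's backwards add up to an exchange, whose energy is the (methoxycarbonyl)methyl member's reaction energy less the 4-pyridyl member's.

From electronic energy to free energy, +14.3 kcal/mol is the shift of the 4-pyridyl member's reaction energy and +14.9 kcal/mol that of the (methoxycarbonyl)methyl member's; the difference reads -2.4 kcal/mol in electronic energy and -1.8 kcal/mol in free energy and so changes by 0.6 kcal/mol.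

In this class, where 30 pairs of 31 reactions are counted, the median shift of a reaction energy is 14.7 kcal/mol in size, the median change of a difference 0.3 kcal/mol; eight in ten differences change by 0.6 kcal/mol or less; ranking is possible in electronic energy for 13 pairs: in free energy the ranking comes out the same in 12, opposite in none, too close to call in 1; the pairs counted for the class include this pair.

Given a further pair from this class, the difference in electronic energy is kept as the estimate in free energy, with 0.6 kcal/mol either way covering eight cases out of ten; of the 13 ranked pairs the ranking survives in 12; single reaction energies are shifted at least twice as much, 14.7 kcal/mol against 0.3 kcal/mol in the median; the 0.6 kcal/mol reflects how the differences scatter, not how accurate the harmonic treatment is.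

In this pair the difference changes by 0.6 kcal/mol, within the rule's 0.6 kcal/mol; the ranking is the same both times: the (methoxycarbonyl)methyl member lies lower in electronic energy and in free energy.

How often such an estimate holds was counted on some computed cases of the class; for further cases it may hold less often.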